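`C[N:5]([SiH3:8])[C:3](c1c(F)c(F)c(F)c(F)c1F)=[O:6]`

A methyl group, a silyl group and a carbonyl carbon sit on nitrogen N5 of the reactant `C[N:5]([SiH3:8])[C:3](c1c(F)c(F)c(F)c(F)c1F)=[O:6]`, and the product side of the step is `C/[N:5]=[C:3](\c1c(F)c(F)c(F)c(F)c1F)[O:6][SiH3:8]`. As drawn, from left to right, this step is a 1,3-shift of a silyl group from nitrogen to oxygen. The reactant is a tertiary amide of pentafluorobenzoic acid. N5 has three single bonds, to the methyl carbon, to C3 and to Si8, and C3 has a double bond to O6. The third substituent on C3 is the pentafluorophenyl group, a benzene ring with five fluorine atoms and one point of attachment. Si8 carries three hydrogen atoms beside its bond to N5. Both molecules are drawn neutral, with formal charges on neither side. The product is a silyl imidate. Si8-O6 is the new bond, which gives O6 two single bonds, one to C3 and one to Si8. Si8-N5 is lost, which leaves N5 with two neighbours, the methyl carbon and C3. N5-C3 rises to a double bond, and C3-O6 drops to a single bond. C3 is therefore bonded in the product to N5, O6 and the ring. The new double bond is drawn with a defined arrangement: the methyl group on N5 stands on the same side as the pentafluorophenyl group on C3, and O6 stands on the opposite side. Both levels are run on one set of geometries, from B3LYP-D3(BJ)/def2-SVP; a reaction energy is the difference between the reactant and the product, each at its lowest located minimum; electronic energies in the gas phase are used throughout. At B3LYP-D3(BJ)/def2-SVP this step's reaction energy is 4.7 kcal/mol; at B3LYP-D3(BJ)/def2-TZVP it is 2.8 kcal/mol; that is a shift of -1.9 kcal/mol. Over 198 counted steps of this class, the median shift is -1.7 kcal/mol and eight of ten fall between -2.3 kcal/mol and -1.5 kcal/mol; this step, one of those counted, lies inside that span. On a further step of the class, the reaction energy at B3LYP-D3(BJ)/def2-TZVP is estimated as the one at B3LYP-D3(BJ)/def2-SVP less 1.7 kcal/mol, give or take 0.6 kcal/mol, that span's farthest reach from its median; what the margin covers is the shift's spread among the counted steps, not the error of either level. For this step the rule yields 4.7 kcal/mol less 1.7 kcal/mol, that is 3.0 kcal/mol; the calculation at B3LYP-D3(BJ)/def2-TZVP has 2.8 kcal/mol; 0.2 kcal/mol apart, inside the margin.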